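`[RhH:5]<-1(<-[C-:4]#[O+])(<-[P](C2CCCCC2)(C2CCCCC2)C2CCCCC2)(<-[C-]#[O+])<-[CH:3](CC2=C(O)C(=O)c3c(C2=O)cccc3)=[CH2:1]1`

Around Rh5 sit H5, an alkene held side-on through C1 and C3, and, on C3, an arm that runs through one carbon to a hydroxy naphthoquinone: `[RhH:5]<-1(<-[C-:4]#[O+])(<-[P](C2CCCCC2)(C2CCCCC2)C2CCCCC2)(<-[C-]#[O+])<-[CH:3](CC2=C(O)C(=O)c3c(C2=O)cccc3)=[CH2:1]1>>[Rh:5](<-[P](C1CCCCC1)(C1CCCCC1)C1CCCCC1)(<-[C-:4]#[O+])(<-[C-]#[O+])[C@@H:3](CC1=C(C(=O)c2ccccc2C1=O)O)[CH3:1]`. The ligands of Rh5 at the start include tricyclohexylphosphine and two carbon monoxide ligands. The step is a hydride shift from rhodium to the end carbon of a bound alkene. In the drawing C1-H5 forms while Rh5-H5 and Rh5-C1 break. The origin of structures and energies is the neural network potential OrbMol v2. At the start the alkene lies across the line from Rh5 to H5, so its turn is part of the climb.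

The forecaster saw the structures, the kind of step and a remark on the starting form, and no number. It took the start for a packed rhodium hydride and judged that the alkene had to turn before H5 could reach C1, at a cost folded into the overall climb. It reasoned that H5 landing on C1 left rhodium on C3, the carbon carrying the quinone arm, right beside the very large phosphine, and that this crowding pushed the saddle point up. It counted the carbon monoxide ligands as drawing electrons off the metal and helping the hydride along, with the donor phosphine pushing weakly the other way, and it set the hydroxyl and carbonyl groups aside as too remote, which left a moderate barrier as its call. For the end it pictured an unsaturated alkyl, perhaps steadied by a weak contact, and it judged that the bond exchange paid mildly while the lost coordination and crowding ate into the gain, leaving a mildly downhill step. At the saddle point it saw H5 shared in a tight ring of atoms, with Rh5-H5 stretched only a little and C1-H5 still long.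

The calculation came next. OrbMol v2 imitates ωB97M-V/def2-TZVPD; a small network trained at this level on similar steps corrected its electronic energies. The energies below carry that correction. Gas-phase electronic energy is meant, measured from the first minimum. The step needs a barrier that comes to 19.2 kcal/mol. One starting conformer underlies the barrier. The forecast of 14.0 kcal/mol for the barrier ended up 5.2 kcal/mol too low. Forms with the ligands rearranged were not computed. The second minimum sits 5.2 kcal/mol below the first, which leaves 24.4 kcal/mol for the reverse step. For end minus start the guess stood at -3.0 kcal/mol, 2.2 kcal/mol too high. The electronic energies include no zero-point energy, while a hydrogen moves in this step.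

Now the geometry. Rh5-H5 passes from 1.56 Å in the starting form to 1.64 Å at the top of the barrier. The guess for Rh5-H5 in the transition structure, 1.66 Å, ended up 0.02 Å too long. At the top of the barrier C1-H5 is 1.52 Å, in the final form 1.09 Å. The forecast of 1.70 Å for C1-H5 in the transition state proved 0.18 Å too long. At the top of the barrier Rh5-C1 measures 2.31 Å, and Rh5-C3 is 2.24 Å at the top of the barrier. C3-C1 moves from 1.39 Å in the starting form to 1.41 Å at the top of the barrier and to 1.53 Å in the final form. Rh5-C4 moves from 1.95 Å in the starting form to 1.87 Å at the top of the barrier. At the top of the barrier the angle C3-Rh5-H5 comes to 77°, and at the top of the barrier the angle Rh5-H5-C1 comes to 94°.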